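`Clc1ccc([C:9](=[CH2:8])[N-:3][N+:7]#[C:1]c2ccccc2)cc1>>Clc1ccc([C:9]2=[N:3][N:7]=[C:1](c3ccccc3)[CH2:8]2)cc1`

`C[C:9](=[CH2:8])[N-:3][N+:7]#[C:1]c1ccccc1>>C[C:9]1=[N:3][N:7]=[C:1](c2ccccc2)[CH2:8]1`

The pair shown is made of two reactions of a single class: from left to right as drawn, a 1,5-electrocyclisation of an N-vinyl nitrile imine each time.

Only one thing separates the two drawings: C9 carries a 4-chlorophenyl ring in the 4-chlorophenyl member and a methyl group in the methyl member. Left-hand side, both members: an open chain, with a phenyl ring on C1, C1 triple-bonded to positively charged N7, N7 bonded to negatively charged N3, N3 bonded to C9, and C9 double-bonded to the methylene carbon C8. Right-hand side, both members: a five-membered ring with no formal charge on any atom. Its ring atoms in sequence are C1, N7, N3, C9 and C8. The new bond is C1-C8, and it closes the ring; no connection between two atoms is gone. N3-C9 rises to a double bond, C9-C8 drops to a single bond, and C1-N7 drops from a triple to a double bond. The changed group sits right on C9, one of the atoms whose bonds change, on both sides of both reactions. On the left-hand side it is attached to the alkene carbon joined to N3; on the right-hand side, to the ring carbon double-bonded to N3 and single-bonded to C8. In the 4-chlorophenyl member the chlorine stands further off, on the ring carbon opposite the one attached to C9.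

One definition serves both members: right-hand side less left-hand side, taken between the reactant and the product, each at its lowest located minimum; structures are not part of the comparison: reactants and products are the gas-phase ones in both media; the level B3LYP-D3(BJ)/def2-SVP and electronic energy are common to the four reaction energies; lower means further towards the negative; at 1.0 kcal/mol or less apart, two reaction energies are too close to call.

The 4-chlorophenyl member's reaction energy in the gas phase amounts to -42.2 kcal/mol, the methyl member's to -40.3 kcal/mol; the 4-chlorophenyl member's reaction energy is the lower of the two, by 1.9 kcal/mol.

The 4-chlorophenyl member has a reaction energy of -43.9 kcal/mol in a conductor-like polarizable continuum model of toluene, the methyl member one of -42.6 kcal/mol: the 4-chlorophenyl member is lower in reaction energy by 1.3 kcal/mol.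

The difference, the methyl member's reaction energy less the 4-chlorophenyl member's, is itself a reaction energy: that of a formal exchange, the methyl member's reaction run forwards and the 4-chlorophenyl member's run backwards.

Between the gas phase and the conductor-like model of toluene the shifts in reaction energy are -1.7 kcal/mol for the 4-chlorophenyl member, -2.3 kcal/mol for the methyl member; the difference between the two changes by 0.6 kcal/mol, from +1.9 kcal/mol to +1.3 kcal/mol.

In this class, where 86 pairs of 59 reactions are counted, by size, reaction energies shift by 1.7 kcal/mol in the median and differences change by 0.3 kcal/mol; eight in ten differences change by no more than 0.5 kcal/mol; a lower member is named in the gas phase in 54 pairs; in the conductor-like model of toluene that member stays lower in 49, gives way in none, and the call is too close in 5; this pair was itself counted.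

Given a further pair from this class, carry the difference in the gas phase over unchanged; eight times out of ten the difference in the conductor-like model of toluene lies within 0.5 kcal/mol of that; the ranking is kept in 49 of 54 ranked pairs; the 0.3 kcal/mol of a difference compares with 1.7 kcal/mol for a reaction energy on its own: at least double; the accuracy of the continuum model is not what these counts test.

Carried over unchanged, this pair's difference would be off by 0.6 kcal/mol, outside the 0.5 kcal/mol allowed; the 4-chlorophenyl member stays the lower member, in the gas phase and in the conductor-like model of toluene.

How often such an estimate holds was counted on some computed cases of the class; for further cases it may hold less often.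

B3LYP-D3(BJ)/def2-SVP puts the gas-phase reaction energies too high: on the same geometries ωB97M-V/def2-TZVP gives -52.5 kcal/mol for the 4-chlorophenyl member and -51.4 kcal/mol for the methyl member.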